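Start with what the drawing shows. The reactant `N#Cc1ccc([C:9](/[CH:2]=[CH:4]\[CH:1]=[CH2:7])=[CH2:5])cc1` is an open chain of six carbons carrying three double bonds, running from C5 through C9, C2, C4 and C1 to C7. Both ends, C5 and C7, are plain methylene carbons. The only substituent on the chain stands on C9: a benzene ring with a cyano group at the position opposite the chain. C2, C4 and C1 each carry one hydrogen. The middle double bond is drawn cis, which places both arms of the chain on the same side of it.

The product `N#Cc1ccc([C:9]2=[CH:2][CH:4]=[CH:1][CH2:7][CH2:5]2)cc1` has a new six-membered ring with two double bonds left in it, and the aryl group still on C9. Reading one drawing against the other, C7-C5 forms as the one new bond. C7-C1 drops to a single bond, C4-C2 drops to a single bond, and C9-C5 drops to a single bond. In exchange, C1-C4 rises to a double bond and C2-C9 rises to a double bond. Nothing is lost and nothing is added; the atoms are those of the starting material.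

What a chemist wants next is a height. How high is the climb to the saddle point of this ring closure? And does the answer depend on the method that is asked, and on the medium placed around the molecule?

A word on bookkeeping comes ahead of any energy: barriers are counted from the reactant at its lowest located minimum; unless something else is named they are given in electronic energy, in the gas phase, at ωB97M-V/def2-TZVP//B3LYP-D3(BJ)/def2-SVP. On that footing the ring closure has a barrier in electronic energy above the reactant at its lowest located minimum at ωB97M-V/def2-TZVP//B3LYP-D3(BJ)/def2-SVP in the gas phase that comes to 27.0 kcal/mol.

The same saddle point can be priced by other methods. Laid side by side, with the saddle point and the minima on both sides kept as optimised at B3LYP-D3(BJ)/def2-SVP, the barrier in electronic energy above the reactant at its lowest located minimum in the gas phase comes to 23.8 kcal/mol at B3LYP-D3(BJ)/def2-SVP, 24.2 kcal/mol at B3LYP/6-31G(d), 27.2 kcal/mol at ωB97X-D/6-311+G(d,p), 27.3 kcal/mol at ωB97X-D/def2-TZVP and 27.0 kcal/mol at ωB97M-V/def2-TZVP.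

Each of these can be read against the method that supplied the geometries. For the nearest relative, set against B3LYP-D3(BJ)/def2-SVP, B3LYP/6-31G(d)//B3LYP-D3(BJ)/def2-SVP moves the barrier, counted from the reactant at its lowest located minimum, by 0.4 kcal/mol, which counts as about the same, both in electronic energy in the gas phase. Turning to the next functional, set against B3LYP-D3(BJ)/def2-SVP, ωB97X-D/6-311+G(d,p)//B3LYP-D3(BJ)/def2-SVP raises the barrier, counted from the reactant at its lowest located minimum, by 3.4 kcal/mol, both in electronic energy in the gas phase. With the other basis, set against B3LYP-D3(BJ)/def2-SVP, ωB97X-D/def2-TZVP//B3LYP-D3(BJ)/def2-SVP raises the barrier, counted from the reactant at its lowest located minimum, by 3.5 kcal/mol, both in electronic energy in the gas phase.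

That leaves the medium. For toluene, going from the gas phase to a conductor-like polarizable continuum model of toluene at B3LYP-D3(BJ)/def2-SVP, in electronic energy, moves the barrier, counted from the reactant at its lowest located minimum, by 0.1 kcal/mol, which counts as about the same. Under the second treatment of that solvent, going from the gas phase to the SMD (solvation model based on density) continuum model of toluene at B3LYP-D3(BJ)/def2-SVP, in electronic energy, lowers the barrier, counted from the reactant at its lowest located minimum, by 1.1 kcal/mol. For acetonitrile, going from the gas phase to a conductor-like polarizable continuum model of acetonitrile at B3LYP-D3(BJ)/def2-SVP, in electronic energy, moves the barrier, counted from the reactant at its lowest located minimum, by 0.3 kcal/mol, which counts as about the same. Finally, going from the gas phase to the SMD (solvation model based on density) continuum model of acetonitrile at B3LYP-D3(BJ)/def2-SVP, in electronic energy, lowers the barrier, counted from the reactant at its lowest located minimum, by 1.2 kcal/mol.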